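Look at the reaction as drawn, `CC(C)[C:6](C)=[C:7]=O.FC[CH:3]=[O:2]>>CC(C)[C@@:6]1(C)[C:7](=O)[O:2][C@H:3]1CF`: which bonds have to be made, and which have to be broken? As drawn, from left to right, this step is a [2+2] cycloaddition of a ketene with a carbonyl compound to a beta-lactone. Two bonds have to be made: C6-C3 and C7-O2. And which bond has to be broken? None outright, as the drawn structures show two double bonds that each keep one bond. C6-C7 drops to a single bond, and C3-O2 drops to a single bond.

What do you have on the left? One molecule is the ketene. Its central carbon, C7, has one double bond to C6 and another to its own oxygen. C6, the end carbon, bears a methyl group and an isopropyl group. The other molecule is an aldehyde, fluoroacetaldehyde. Its carbonyl carbon, C3, has a double bond to O2 and bears one hydrogen and a fluoromethyl group. Which atom meets which? C6 meets C3, carbon to carbon, and C7 meets O2, carbon to oxygen. The oxygen on C7 keeps its double bond, and the fluorine stays on its carbon: neither takes part in any bond change.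

Now the right-hand side. The product has a four-membered ring of three carbons and one oxygen. In it, C6 bears the methyl group and the isopropyl group and is bonded to C3 and C7. C3 bears its hydrogen and the fluoromethyl group and is bonded to O2. C7 is a carbonyl carbon in the ring. C6 and C3 are both stereocentres, with the configurations as drawn. On geometries from B3LYP-D3(BJ)/def2-SVP throughout: electronic energies in the gas phase, with barriers from the separated molecules. The barrier of this step: 20.5 kcal/mol at B3LYP-D3(BJ)/def2-SVP; 24.9 kcal/mol at B3LYP-D3(BJ)/def2-TZVP; the move, +4.4 kcal/mol. That move has a median of +3.0 kcal/mol in its class (357 steps computed alike) and runs from +2.2 kcal/mol to +4.1 kcal/mol in eight of ten: this step lies over the upper end of that span. Add the class's median to a barrier at B3LYP-D3(BJ)/def2-SVP: in eight of ten or more of these steps the sum lay within 1.1 kcal/mol of the barrier at B3LYP-D3(BJ)/def2-TZVP; on a next step of the class allow for as much. For this step the sum is 23.5 kcal/mol and the barrier at B3LYP-D3(BJ)/def2-TZVP 24.9 kcal/mol: 1.4 kcal/mol apart, outside the allowance.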